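Student: How high is the barrier for this step, and how far does the number differ from level to level?

Tutor: Start with the drawn reaction, `[N-:1]=[N+:5]=[O:3].COC(OC)/[CH:4]=[CH:6]/C>>COC(OC)[C@@H:4]1[O:3][N:5]=[N:1][C@H:6]1C`, and the bonds it asks for: O3-C4 forms and N1-C6 forms, while O3-N5 drops to a single bond and C4-C6 drops to a single bond. Now look at where the new bonds land. O3, the oxygen at one end of the three-atom chain, goes to C4, the alkene carbon that carries the dimethoxymethyl group. N1, the nitrogen at the other end, goes to C6, the alkene carbon that carries the methyl group. Read round the product: O3, N5, N1, C6, C4 and back to O3, a ring of five atoms.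

The step drawn here, read from left to right, is a 1,3-dipolar cycloaddition of nitrous oxide to an alkene.

At the saddle point the reacting atoms form a ring of five atoms. That saddle point and the minima on both sides were optimised at B3LYP-D3(BJ)/def2-SVP, and each other level here is a single-point energy on those geometries. Two questions are open now. How high does the saddle point stand over the two separated molecules? And how far does that number differ at the other levels?

A word on the bookkeeping: unless something else is named, barriers are counted from the separated molecules and given in electronic energy, in the gas phase, at B3LYP-D3(BJ)/def2-SVP. The climb to the saddle point comes out as a barrier of 23.1 kcal/mol above the separated molecules, in electronic energy at B3LYP-D3(BJ)/def2-SVP in the gas phase. The two sides of the reaction are separated by a reaction energy that comes to -10.9 kcal/mol between the separate, relaxed molecules of the two sides, in electronic energy at B3LYP-D3(BJ)/def2-SVP in the gas phase.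

A first single point on those structures yields a barrier of 26.4 kcal/mol above the separated molecules, in electronic energy at B3LYP-D3(BJ)/def2-TZVP//B3LYP-D3(BJ)/def2-SVP in the gas phase. For the two sides, the calculation has a reaction energy that comes to -6.4 kcal/mol between the separate, relaxed molecules of the two sides, in electronic energy at B3LYP-D3(BJ)/def2-TZVP//B3LYP-D3(BJ)/def2-SVP in the gas phase. What is the shift for the barrier? In electronic energy in the gas phase, the change from B3LYP-D3(BJ)/def2-SVP to B3LYP-D3(BJ)/def2-TZVP//B3LYP-D3(BJ)/def2-SVP raises the barrier, counted from the separated molecules, by 3.3 kcal/mol.

A second single point on those structures yields a barrier of 26.3 kcal/mol above the separated molecules, in electronic energy at PBE0-D3(BJ)/def2-TZVP//B3LYP-D3(BJ)/def2-SVP in the gas phase. The two sides now stand at a reaction energy that comes to -12.7 kcal/mol between the separate, relaxed molecules of the two sides, in electronic energy at PBE0-D3(BJ)/def2-TZVP//B3LYP-D3(BJ)/def2-SVP in the gas phase. And the shift for this level? In electronic energy in the gas phase, the change from B3LYP-D3(BJ)/def2-SVP to PBE0-D3(BJ)/def2-TZVP//B3LYP-D3(BJ)/def2-SVP raises the barrier, counted from the separated molecules, by 3.2 kcal/mol.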